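The forecaster could see the two drawn structures, the list of bonds that change and the method to be used. It could see no energy, no length and no geometry of the saddle point. The reaction as drawn is `[OH:2][CH2:6][CH2:11][CH3:3].NO[N:5]=[CH2:1]>>[O:2]=[CH2:6].[CH2:3]=[CH2:11].NO[NH:5][CH3:1]`. To name the players, partner A is `[CH3:3][CH2:11][CH2:6][OH:2]`, which bears O2, C3, C6, H2, H3 and C11, and partner B is `[CH2:1]=[N:5]ON`, which bears C1 and N5.

Reading the drawing is simple enough. The hydroxyl hydrogen H2 leaves O2, and the new bond H2-N5 forms. The methyl hydrogen H3 leaves C3, and the new bond H3-C1 forms. In the middle of the alcohol, C6-C11 breaks. What remains of the alcohol is `C=O` and `C=C`, and the other molecule ends as `CNON`. The reacting atoms close a ring of eight.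

From this the forecaster reasoned that nothing catalyses the step, and that the barrier should be set by the bond breaking to be paid before the new bonds exist. It reasoned that the cost of cutting the alcohol apart should be roughly repaid by saturating the carbon-nitrogen double bond. With the two sides balanced like that, the forecaster expected a saddle point in the middle of the path. It thought that three single bonds would have to stretch at once, so the climb should be costly. On the two hydrogens, the forecaster argued that the oxygen would want its hydrogen gone soon, since that oxygen should become a carbonyl oxygen. The carbon-hydrogen cleavage at the methyl end was expected to trail, because the forecaster thought it tied to the carbon-carbon scission. Both bonds to hydrogen should therefore be stretched at the saddle point, each by its own amount.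

Now to the calculation, geometry before energy. The saddle point shows H3-C1 at 1.25 Å and H2-N5 at 1.06 Å and C3-H3 at 1.45 Å and C6-C11 at 1.75 Å and O2-H2 at 1.71 Å at the transition state. For scale, the alcohol starts with O2-H2 measuring 0.98 Å at the reactant end of the path and C3-H3 measuring 1.10 Å. A word on terms: by bond order is meant the Wiberg bond order in the IAO basis, by charge the IAO charge, at B3LYP-D3(BJ)/def2-SVP. On how far the hydroxyl hydrogen has gone, O2-H2 has covered 88% of the way to its product bond order at the transition state, and at the transition state, O2-H2 and H2-N5 are about equally far along. For the methyl hydrogen, C3-H3 has covered 64% of the way to its product bond order at the transition state. For the carbon backbone, C6-C11 has covered 33% of the way to its product bond order. As for the sequence, along the path O2-H2 changes before C3-H3, and along the path O2-H2 changes before C6-C11. The whole event is of one kind: the path runs in one stage.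

Next the question of height. For the convention, energies are given in electronic energy at ωB97M-V/def2-TZVP//B3LYP-D3(BJ)/def2-SVP in the gas phase, unless something else is named, and a barrier is counted from the separated molecules. The calculation gives an 81.8 kcal/mol barrier in electronic energy above the separated molecules at ωB97M-V/def2-TZVP//B3LYP-D3(BJ)/def2-SVP in the gas phase. For the balance between the two sides it gives a reaction energy of 33.0 kcal/mol in electronic energy between the separate, relaxed molecules of the two sides at ωB97M-V/def2-TZVP//B3LYP-D3(BJ)/def2-SVP in the gas phase. At this level, the reaction is more uphill than the rough balance that the forecaster expected. The cost can also be split between the two molecules: the 132.7 kcal/mol of electronic energy to distort partner A, the 33.8 kcal/mol of electronic energy to distort partner B and the electronic interaction energy of -100.9 kcal/mol between them add up to the barrier of 65.6 kcal/mol in electronic energy above the separated molecules at B3LYP-D3(BJ)/def2-SVP in the gas phase.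

That leaves the verdicts, item by item. On the barrier: the blind forecast of 48.0 kcal/mol for the barrier in electronic energy above the separated molecules at ωB97M-V/def2-TZVP//B3LYP-D3(BJ)/def2-SVP in the gas phase came out 33.8 kcal/mol too low. On the place of the saddle point along the path: the blind forecast that the transition state would be central does not hold: this is a late transition state. On the methyl carbon-hydrogen bond: the blind forecast of 1.35 Å for C3-H3 at the transition state came out 0.10 Å too short, which counts as a hit. On the hydroxyl bond: the forecast of 1.20 Å for O2-H2 came out 0.51 Å too short.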